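In `Fc1c(F)c(F)c([N:6]=[N+:5]=[N-:1])c(F)c1F.Fc1cc(F)cc([C:8]#[N:9])c1>>Fc1cc(F)cc(-[c:8]2[n:6](-c3c(F)c(F)c(F)c(F)c3F)[n:5][n:1][n:9]2)c1`, which bonds have to be made and which broken, and between which atoms?

Two bonds have to be made, N6-C8 and N1-N9. As drawn, from left to right, this step is a 1,3-dipolar cycloaddition of an organic azide to a cyano group. Take the left side of the arrow. One molecule is pentafluorophenyl azide: a benzene ring with five fluorines and, on its sixth carbon, the chain N6, N5, N1. N6 is the atom attached to the ring, N5 carries a formal positive charge, and N1, the open end of the chain, carries a formal negative charge. Its partner is a benzonitrile with two fluorines on the ring, each meta to the cyano group. In that group, C8 is the carbon bonded to the ring and N9 is the terminal nitrogen. The right side of the arrow holds one molecule, a tetrazole, whose five-membered ring runs C8, N6, N5, N1, N9 and back to C8: four nitrogens and one carbon. N6-C8 joins the ring-bearing end of the azide to the cyano carbon, and N1-N9 joins the open end of the azide to the cyano nitrogen. As for what is broken, the drawing shows no pair of bonded atoms coming apart. What is gone is the C8-N9 triple bond, which stands in the product as a ring bond, and the pair of formal charges on N5 and N1. In the product, N6 bears the pentafluorophenyl ring and C8 bears the difluorophenyl ring, and these two atoms are neighbours in the tetrazole; N1 and N9 bear no substituent.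

By reaction energy is meant the difference between the separate, relaxed molecules of the two sides; the comparison is of electronic energies in the gas phase; one set of geometries, optimised at B3LYP-D3(BJ)/def2-SVP, serves both levels. This step's reaction energy is -25.2 kcal/mol at M06-2X/def2-TZVP and -30.1 kcal/mol at ωB97M-V/def2-TZVP; that is a shift of -4.9 kcal/mol. Among the 31 steps counted for this class, the same change of level shifts the reaction energy by -3.2 kcal/mol in the median, by -4.2 kcal/mol to -2.4 kcal/mol in eight of ten; this step, not one of those counted, lies under that span. Given a further step of the class, take 3.2 kcal/mol off the value at M06-2X/def2-TZVP, and the result estimates that step's reaction energy at ωB97M-V/def2-TZVP, allowing 1.0 kcal/mol, that span's farthest reach from its median; the margin tells how well the one level can stand in for the other in this class, not how accurate either is. On this step: -25.2 kcal/mol less 3.2 kcal/mol gives -28.4 kcal/mol, where ωB97M-V/def2-TZVP gives -30.1 kcal/mol, a gap of 1.7 kcal/mol, outside the margin; without the median shift the two values lie 4.9 kcal/mol apart.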